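The forecaster could see the structures, the bonds that change, the level and the medium, and it could see no number of the calculation. The reaction as drawn is `C[Si](C)(C)[CH:1]=[N+:7]=[N-:4].CO[C:2]#[CH:3]>>CO[C:2]1=[CH:3][N:4]=[N:7][C@@H:1]1[Si](C)(C)C`. As drawn, from left to right, this step is a 1,3-dipolar cycloaddition of a diazo compound to an alkyne. Partner A is `C[Si](C)(C)[CH:1]=[N+:7]=[N-:4]`, which bears C1, N4 and N7, and partner B is `[CH:3]#[C:2]OC`, which bears C2 and C3.

What can be read off the drawing? On the left, C1 carries a hydrogen and the trimethylsilyl group and is joined to N7, and N7 is joined to the terminal N4. C2 carries the methoxy group, C3 carries a hydrogen, and a triple bond joins them. On the right stands a five-membered ring, closed by two new bonds, C1-C2 and N4-C3. That ring as drawn holds a double bond between C2 and C3 and another between N4 and N7, and C1 is joined to N7 by a single bond.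

How high should the barrier be? The forecaster reasoned that the methoxy group would donate into the alkyne. That should make C3 the electron-rich end of the triple bond. It thought that the silyl group would make C1 more nucleophilic. Both partners should then be electron-rich, and the frontier-orbital match should be less than ideal. The forecaster argued that the trimethylsilyl group on C1 would add a cost of its own, and that both effects should push the barrier upward.

What should the transition state look like? The forecaster expected a strongly exothermic reaction, and it reasoned that the transition state should therefore come early. Both forming bonds should then still be long at that point. It thought the trimethylsilyl group would also keep C1-C2 from getting too short.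

With the reasoning told, the calculation can speak. Does the path pause anywhere between the two sides? The path runs in one stage.

How wide are the two gaps at the saddle point? The carbon-carbon gap comes up for inspection here, and the optimised structure has C1-C2 at 2.18 Å at the transition state. The forecast of 2.30 Å for C1-C2 came out 0.12 Å too long, which counts as a hit. Across the other gap, the calculation places N4-C3 at 2.40 Å. The forecast of 2.50 Å for N4-C3 came out 0.10 Å too long, which counts as a hit. The finished ring gives the scale for both distances, with C1-C2 at 1.47 Å at the product end of the path and N4-C3 at 1.40 Å.

How much of each bond exists at the saddle point? Bond orders answer that, and the bond orders are of Wiberg's kind, in the IAO basis, at B3LYP-D3(BJ)/def2-SVP. The two new links stand at a C1-C2 bond order of 0.32 at the transition state and an N4-C3 bond order of 0.24. Inside the partners the same structure has a C1-N7 bond order of 1.32, a C2-C3 bond order of 2.47 and an N7-N4 bond order of 2.30. Measured against the whole path, C1-C2 has made 30% of its change in bond order, and N4-C3 has made 20% of its change in bond order. The two forming bonds have made 25% of their change in bond order on average. On the character of this saddle point, the blind forecast that the transition state would be early holds: the transition state is early.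

The remaining questions concern energy. The setting, unless another is named: electronic energy, ωB97M-V/def2-TZVP//B3LYP-D3(BJ)/def2-SVP, the gas phase, with a barrier measured from the separated molecules.

Which pair of frontier orbitals lies closer? Partner A brings the HOMO of partner A at -5.9 eV at B3LYP-D3(BJ)/def2-SVP and the LUMO of partner A at -1.1 eV at B3LYP-D3(BJ)/def2-SVP. Partner B brings the HOMO of partner B at -6.6 eV at B3LYP-D3(BJ)/def2-SVP and the LUMO of partner B at 1.3 eV at B3LYP-D3(BJ)/def2-SVP. The gap from the HOMO of partner B to the LUMO of partner A at B3LYP-D3(BJ)/def2-SVP, 5.5 eV, is smaller than the gap from the HOMO of partner A to the LUMO of partner B at B3LYP-D3(BJ)/def2-SVP, 7.3 eV.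

What does the meeting of the partners cost, and what does it pay? Each partner has to take up its shape at the saddle point, and the two then act on each other. The electronic distortion energy of partner B at B3LYP-D3(BJ)/def2-SVP in the gas phase, 11.9 kcal/mol, is smaller than that of partner A, 16.7 kcal/mol. Against this cost stands an electronic interaction energy of -17.4 kcal/mol between the two distorted partners at the transition state at B3LYP-D3(BJ)/def2-SVP in the gas phase.

How much energy separates the two ends of the step? The calculation arrives at a reaction energy of -66.0 kcal/mol in electronic energy between the separate, relaxed molecules of the two sides at ωB97M-V/def2-TZVP//B3LYP-D3(BJ)/def2-SVP in the gas phase.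

How high, finally, is the climb to the saddle point? The geometry calculation alone yields an 11.1 kcal/mol barrier in electronic energy above the separated molecules at B3LYP-D3(BJ)/def2-SVP in the gas phase. The reference figure for this step is a 15.3 kcal/mol barrier in electronic energy above the separated molecules at ωB97M-V/def2-TZVP//B3LYP-D3(BJ)/def2-SVP in the gas phase. The blind forecast of 20.0 kcal/mol for the barrier in electronic energy above the separated molecules at ωB97M-V/def2-TZVP//B3LYP-D3(BJ)/def2-SVP in the gas phase came out 4.7 kcal/mol too high.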